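Note to self, one change, same alkyne. The phenylsulfonyl member as drawn: `O=S(=O)(c1ccccc1)[N:2]=[N+:7]=[N-:5].FC(F)(F)[C:8]#[CH:9]>>O=S(=O)(c1ccccc1)[n:2]1[n:7][n:5][c:8](C(F)(F)F)[cH:9]1`. The allyl member as drawn: `C=CC[N:2]=[N+:7]=[N-:5].FC(F)(F)[C:8]#[CH:9]>>C=CC[n:2]1[n:7][n:5][c:8](C(F)(F)F)[cH:9]1`. The alkyne partner is shared: C8 bears the trifluoromethyl group and C9 bears a hydrogen. Both azides carry their varied group on N2. In the phenylsulfonyl member sulfur sits directly on N2, and the phenyl ring hangs on that sulfur. In the allyl member a methylene carbon sits on N2, and the double bond of the allyl group lies beyond that carbon. N2-C9 and N5-C8 are the new bonds, and N5 is the terminal nitrogen. The varied group therefore stands on an atom that gains a bond. The product in each member has a five-membered ring.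

The forecaster reasoned that the trifluoromethyl group made the alkyne the electron-poor partner, with C9 as its most electrophilic carbon. The allyl group was thought to be an ordinary alkyl substituent. It would leave N2 a reasonable donor toward C9. The forecaster argued that the sulfonyl group would pull density from N2 and weaken the N2-C9 interaction. That pairing of an electron-poor dipole with an electron-poor alkyne should raise the barrier. The forecaster expected the allyl member to have the lower barrier. The forecaster expected a clear gap of limited size, since the sulfonyl azide should remain a reactive dipole.

What follows is electronic energy at ωB97M-V/def2-TZVP on geometries from B3LYP-D3(BJ)/def2-SVP in the gas phase wherever nothing else is named, with each barrier counted from the separated molecules. The blind forecast that the allyl member would have the lower barrier holds: the barrier in electronic energy above the separated molecules at ωB97M-V/def2-TZVP//B3LYP-D3(BJ)/def2-SVP in the gas phase for the phenylsulfonyl member, 17.6 kcal/mol, is higher than that for the allyl member, 15.9 kcal/mol. For the size of the gap, the blind forecast of 2.5 kcal/mol for the gap by which the allyl member would lie below the other, both barriers taken in electronic energy above the separated molecules at ωB97M-V/def2-TZVP//B3LYP-D3(BJ)/def2-SVP in the gas phase, came out 0.8 kcal/mol too large, which counts as a hit. Stated from one member to the other, the barrier in electronic energy above the separated molecules at ωB97M-V/def2-TZVP//B3LYP-D3(BJ)/def2-SVP in the gas phase of the phenylsulfonyl member lies 1.7 kcal/mol above that of the allyl member.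

Now the transition states. Start at N2, the atom that carries the change, and take N2-C9 with N5-C8 beside it. N2-C9 at the transition state of the phenylsulfonyl member, 2.12 Å, is shorter than N5-C8, 2.23 Å, while N5-C8 at the transition state of the allyl member, 2.25 Å, is longer than N2-C9, 2.14 Å.

Next, how far each bond has come. By bond order is meant the Wiberg bond order in the IAO basis, at B3LYP-D3(BJ)/def2-SVP. At the transition state of the phenylsulfonyl member, N2-C9 and N5-C8 are about equally far along, and N2-C9 and N5-C8 are about equally far along at the transition state of the allyl member. Across the pair, the two members are about the same in the N2-C9 distance, the N5-C8 distance, the mean share of their change in bond order that the two forming bonds have made and the synchronicity, all at the transition state.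

Where on the path does the saddle point sit? The transition state is early in both members.

Now where the step ends. The reaction energy in electronic energy between the separate, relaxed molecules of the two sides at ωB97M-V/def2-TZVP//B3LYP-D3(BJ)/def2-SVP in the gas phase for the allyl member, -80.7 kcal/mol, is lower than that for the phenylsulfonyl member, -70.2 kcal/mol.

One more pair of barriers to note down. The barrier in electronic energy above the separated molecules at B3LYP-D3(BJ)/def2-SVP in the gas phase for the allyl member, 10.5 kcal/mol, is lower than that for the phenylsulfonyl member, 12.1 kcal/mol.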